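`C=[C:1](C)/[CH:6]=[C:5](/N)[N:3](C)N`

Which bonds have to be made and broken among N3, C1, C5 and C6? Read the step as drawn: `C=[C:1](C)/[CH:6]=[C:5](/N)[N:3](C)N>>C=[C:1](C)[N:3](C)N.N[C:5]#[CH:6]`. The bonds that change in this step: a carbon-nitrogen bond forms, a carbon-carbon bond breaks, a carbon-nitrogen bond breaks and a carbon-carbon double bond becomes a triple bond; the members of its class, steps that start from one molecule, drawn from a public data set and recomputed here, share this pattern. The class takes in which changing bonds share an atom and leaves out all else in a structure; in size the members go up to 10 non-hydrogen atoms.

Now look at what the drawing tells you about the reactant, `C=[C:1](C)/[CH:6]=[C:5](/N)[N:3](C)N`. What is its backbone? It is an open chain of four carbons with two carbon-carbon double bonds: a methylene end is doubly bonded to C1, C6 is doubly bonded to C5, and the single bond C1-C6 joins the two units. What sits on these atoms? C1 carries a methyl group, C6 carries one hydrogen, and C5 carries an amino group as well as N3. And N3 itself? It has three single bonds: one to C5, one to a methyl group and one to the nitrogen of a second amino group. No atom bears a formal charge.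

Where does N3 go? It ends up on C1: the new bond N3-C1 forms, while N3-C5 breaks and C1-C6 breaks. At the saddle point, N3, C1, C6 and C5 stand in a ring of four atoms. One molecule gives two. In `C=[C:1](C)[N:3](C)N`, C1 bears N3 in place of C6. In `[CH:6]#[C:5]N`, C5 and C6 share a triple bond, with the amino group on C5 and the hydrogen on C6.

Gas phase, electronic energies, barriers from the minimum at the reactant end of the path; the geometries come from B3LYP-D3(BJ)/def2-SVP. The barrier of this step: 86.2 kcal/mol at M06-2X/def2-TZVP; 85.7 kcal/mol at ωB97M-V/def2-TZVP; the move, -0.5 kcal/mol. Of its class 56 steps are computed alike: for them that move has a median of -1.4 kcal/mol, and eight of ten lie between -2.4 kcal/mol and -0.4 kcal/mol: this step lies inside that span. The barrier at ωB97M-V/def2-TZVP of a next step computed alike is estimated by its barrier at M06-2X/def2-TZVP with the class's median added, give or take 1.0 kcal/mol: of the steps counted, eight of ten or more bear that out. If nothing is added, this step's barrier at M06-2X/def2-TZVP is 0.5 kcal/mol off the one at ωB97M-V/def2-TZVP; the sum with the median, 84.8 kcal/mol, is 0.9 kcal/mol off, within the allowance; for this one step adding the median widens the miss. This step is itself among the 56 steps counted.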